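The methyl member: `C[SiH2:9][O:4]/[CH:1]=[CH:8]\[C:6](C)=[O:7]>>C[SiH2:9][O:7]/[C:6](C)=[CH:8]\[CH:1]=[O:4]`. The pentafluorophenyl member: `C[C:6](=[O:7])/[CH:8]=[CH:1]\[O:4][SiH2:9]c1c(F)c(F)c(F)c(F)c1F>>C/[C:6]([O:7][SiH2:9]c1c(F)c(F)c(F)c(F)c1F)=[CH:8]/[CH:1]=[O:4]`. Read from left to right, both reactions drawn here are of one class: each is a 1,5-shift of a silyl group between the two oxygens of a silyl enol ether of a 1,3-dicarbonyl compound.

The single change between the two structures is the group on Si9, which is a methyl group in the methyl member and a pentafluorophenyl group in the pentafluorophenyl member. A pentafluorophenyl group is a six-membered carbon ring with five fluorine atoms and one point of attachment. In each member the varied group is bonded directly to Si9, the atom at which the silyl group changes oxygen partners. Si9 also carries two hydrogens in both members.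

Each reactant is a silyl enol ether with a ketone at the other end of its chain: O4 links Si9 to C1, C1 is double-bonded to C8, and C8 is joined to C6, which bears a methyl group and the carbonyl oxygen O7. That methyl group on C6 is common to both members. The shift is the same in both. O7-Si9 forms and O4-Si9 breaks. C6-C8 and C1-O4 each rise to a double bond, while O7-C6 and C8-C1 each drop to a single bond. Each product is again a silyl enol ether, now with Si9 on O7, a double bond between C6 and C8, and an aldehyde at C1.

Gaps of 1.0 kcal/mol or less are left uncalled; the energies in both media rest on the geometries optimised in the gas phase; the numbers compared are electronic energies at B3LYP-D3(BJ)/def2-SVP; the zero of both barriers is the reactant at its lowest located minimum.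

For the methyl member the barrier in the gas phase is 6.0 kcal/mol, for the pentafluorophenyl member it is 4.2 kcal/mol; the gap is 1.8 kcal/mol, and the lower barrier is the pentafluorophenyl member's.

The methyl member's barrier stands at 4.6 kcal/mol and the pentafluorophenyl member's at 2.5 kcal/mol in a conductor-like polarizable continuum model of acetonitrile; the gap is 2.1 kcal/mol, and the lower barrier is the pentafluorophenyl member's.

Between the gas phase and the conductor-like model of acetonitrile the two barriers move by -1.4 kcal/mol (the methyl member) and -1.7 kcal/mol (the pentafluorophenyl member); taken as the pentafluorophenyl member's barrier less the methyl member's, the gap is -1.8 kcal/mol in the gas phase and -2.1 kcal/mol in the conductor-like model of acetonitrile, a move of 0.3 kcal/mol.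

With 42 pairs of 51 reactions of this class counted, a single barrier moves by a median of 1.0 kcal/mol, the gap of a pair by a median of 0.2 kcal/mol, signs left aside; eight of ten gaps keep within 0.6 kcal/mol; 16 of the pairs have a gap that is called in the gas phase: in the conductor-like model of acetonitrile the order is kept in 14 of these, turned round in none and too close to call in 2; the count holds this pair too.

Should a further pair of this class come up, the gap in the gas phase stands for the gap in the conductor-like model of acetonitrile, give or take 0.6 kcal/mol in eight cases of ten; a barrier by itself moves by 1.0 kcal/mol in the median, at least twice as far as a gap (0.2 kcal/mol); how true the continuum model is lies outside these numbers.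

This pair's own move of the gap, 0.3 kcal/mol, lies within the 0.6 kcal/mol of eight in ten; the pentafluorophenyl member has the lower barrier in the gas phase and in the conductor-like model of acetonitrile alike: the order holds.

How often such an estimate holds was counted on some computed cases of the class; for further cases it may hold less often.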